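`[H]/[N:8]=[C:6](\C)O.C[CH:9]=O`

Bonds to make, bonds to break: find C6-H9, N8-C9 and C9-H9 as you read `[H]/[N:8]=[C:6](\C)O.C[CH:9]=O>>C[C:9](=O)[NH:8][CH:6](C)O`. This step is classed by the bonds that change in it: a carbon-hydrogen bond forms, a carbon-nitrogen bond forms, a carbon-hydrogen bond breaks and a carbon-nitrogen double bond becomes a single bond; the other members are steps that start from two molecules, taken from a public data set and computed anew, that share this pattern. Membership goes by the changing bonds and by which of them share an atom, not by what else the molecules bear; the largest member has 9 non-hydrogen atoms.

What are the two molecules, then? On the left stands `[H]/[N:8]=[C:6](\C)O`, the imidic acid form of acetamide. Its C6 bears a methyl group and a hydroxyl group and is double-bonded to N8, and N8 carries one hydrogen. The partner is acetaldehyde, `C[CH:9]=O`. Its carbonyl carbon C9 bears a methyl group, a doubly bonded oxygen and the hydrogen H9. Where does H9 go? C9-H9 breaks and C6-H9 forms. And what does C9 bind in exchange? N8-C9 forms, and C6-N8 drops to a single bond. At the saddle point the reacting atoms C6, N8, C9 and H9 form a ring of four atoms. What do you find in the product, `C[C:9](=O)[NH:8][CH:6](C)O`? C6 now bears the former H9 beside its methyl and hydroxyl groups, and N8 links C6 to the carbonyl carbon C9, which makes N8 an amide nitrogen with one hydrogen.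

The geometries come from B3LYP-D3(BJ)/def2-SVP; the barriers, electronic energies in the gas phase, count from the separated molecules. This step's barrier reads 53.8 kcal/mol at B3LYP/def2-SVP and 49.0 kcal/mol at B3LYP-D3(BJ)/def2-SVP, a move by -4.8 kcal/mol. The 32 steps of its class computed alike show -4.7 kcal/mol in the median for that change, eight of ten between -5.8 kcal/mol and -3.5 kcal/mol: this step lies inside that span. What carries over to a next step computed alike is the barrier at B3LYP/def2-SVP plus the class's median, with an allowance of 1.2 kcal/mol, as an estimate of the barrier at B3LYP-D3(BJ)/def2-SVP: the sum lay that near in eight of ten or more of the steps counted. With nothing added this step's barriers at B3LYP/def2-SVP and at B3LYP-D3(BJ)/def2-SVP lie 4.8 kcal/mol apart; adding the median gives 49.1 kcal/mol and leaves 0.1 kcal/mol: within the allowance. This step belongs to the 32 steps counted.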